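`C[CH2:5][OH:9].FC(F)(F)[C:8](C1OCCO1)=[O:4]>>C[CH:5]=[O:9].FC(F)(F)[C@H:8](C1OCCO1)[OH:4]`

`C[CH2:5][OH:9].CC(C)(C)[C:8](C(F)(F)F)=[O:4]>>C[CH:5]=[O:9].CC(C)(C)[C@@H:8](C(F)(F)F)[OH:4]`

Read from left to right, both reactions drawn here are of one class: each is an uncatalysed transfer of two hydrogens from an alcohol to a carbonyl group.

A single group separates the two reactions: the substituent on C8 of the ketone. In the 1,3-dioxolan-2-yl member it is a saturated five-membered ring holding two oxygen atoms, joined to C8 through the ring carbon that lies between those oxygens. In the tert-butyl member it is a quaternary carbon carrying three methyl groups. The alcohol in both members is ethanol, in which C5 bears H5 and O9, and O9 bears H9. The ketone in both has C8 as its carbonyl carbon, double-bonded to O4 and also carrying a trifluoromethyl group. Two bonds form, H5-C8 and H9-O4, and two break, H5-C5 and O9-H9. C5-O9 rises to a double bond, and C8-O4 drops to a single bond. The changed group sits directly on C8, a reacting atom that gains the bond to the former H5, and none of the group's own bonds is among those that form or break. The products of each member are acetaldehyde and a secondary alcohol, whose C8 carries the former H5, the hydroxyl group made up of O4 and the former H9, the trifluoromethyl group and the changed group.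

All barriers here are electronic energies in the gas phase; the energies at both levels rest on the geometries optimised at B3LYP-D3(BJ)/def2-SVP; no lower barrier is named where the two lie within 1.0 kcal/mol; for either member a barrier is the height above the separated molecules.

At B3LYP/def2-SVP the calculation gives 16.2 kcal/mol for the 1,3-dioxolan-2-yl member and 22.2 kcal/mol for the tert-butyl member; between the two lies a gap of 6.0 kcal/mol, the 1,3-dioxolan-2-yl member being the lower.

The 1,3-dioxolan-2-yl member comes to a barrier of 10.0 kcal/mol at B3LYP-D3(BJ)/def2-SVP, the tert-butyl member to one of 15.3 kcal/mol: the two lie 5.3 kcal/mol apart, and the 1,3-dioxolan-2-yl member has the lower barrier.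

Between B3LYP/def2-SVP and B3LYP-D3(BJ)/def2-SVP the two barriers move by -6.2 kcal/mol (the 1,3-dioxolan-2-yl member) and -6.9 kcal/mol (the tert-butyl member); taken as the tert-butyl member's barrier less the 1,3-dioxolan-2-yl member's, the gap is +6.0 kcal/mol at B3LYP/def2-SVP and +5.3 kcal/mol at B3LYP-D3(BJ)/def2-SVP, a move of 0.7 kcal/mol.

Across 250 counted pairs of 226 reactions in this class, by size, the median move is 5.2 kcal/mol for a barrier and 0.6 kcal/mol for a gap, and eight gaps of ten move by 1.2 kcal/mol or less; among the 144 pairs with a called gap at B3LYP/def2-SVP the order is the same at B3LYP-D3(BJ)/def2-SVP for 111, the other way round for none and too close to call for 33; this pair is among those counted.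

When a further pair of the class is taken up, carry the gap over from B3LYP/def2-SVP to B3LYP-D3(BJ)/def2-SVP unchanged and allow 1.2 kcal/mol, which covers eight cases of ten; against a gap's 0.6 kcal/mol, a barrier's own median move is 5.2 kcal/mol: twice as much or more; what is counted is how the change of level carries through a pair, not the error of either level.

Worked on this pair: a move of 0.7 kcal/mol, within the 1.2 kcal/mol that eight of ten keep; the 1,3-dioxolan-2-yl member has the lower barrier at B3LYP/def2-SVP and at B3LYP-D3(BJ)/def2-SVP alike: the order holds.

How often such an estimate holds was counted on some computed cases of the class; for further cases it may hold less often.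

The barriers are better taken from ωB97M-V/def2-TZVP, which on the same geometries gives 20.1 kcal/mol for the 1,3-dioxolan-2-yl member and 24.9 kcal/mol for the tert-butyl member.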